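Which bonds change in the step `C/[C:8](=[CH:5]/[C:9](c1ccc([N+](=O)[O-])cc1)=[O:3])[O:4][CH:2]=O>>C[C:8](/[CH:5]=[C:9](/c1ccc([N+](=O)[O-])cc1)[O:3][CH:2]=O)=[O:4]`, and how high is its barrier? In the reactant `C/[C:8](=[CH:5]/[C:9](c1ccc([N+](=O)[O-])cc1)=[O:3])[O:4][CH:2]=O`, C8 carries a methyl group and the oxygen O4, and O4 carries the formyl carbon C2, which bears one hydrogen and a doubly bonded oxygen. C8 is joined by a double bond to C5, a carbon with one hydrogen, and C5 is joined by a single bond to C9. C9 is the carbonyl carbon of a ketone: it bears the doubly bonded oxygen O3 and a para-nitrophenyl group. The step drawn here, read from left to right, is a 1,5-shift of an acyl group between the two oxygens of an enol ester of a 1,3-dicarbonyl compound. The group that changes its place is the formyl group, made up of C2, its hydrogen and its own carbonyl oxygen; that carbonyl oxygen stays on C2 in reactant and product alike. The methyl group on C8, the para-nitrophenyl group on C9 and the hydrogen on C5 also stay where they are drawn. One bond forms and one breaks: O3-C2 forms and O4-C2 breaks, so C2 passes from O4 to O3. The chain of O3, C9, C5, C8 and O4 keeps its atoms in the same sequence, and the double bonds within it change places: C9-C5 rises to a double bond, C8-O4 rises to a double bond, O3-C9 drops to a single bond and C5-C8 drops to a single bond. In the product `C[C:8](/[CH:5]=[C:9](/c1ccc([N+](=O)[O-])cc1)[O:3][CH:2]=O)=[O:4]`, C8 is the carbonyl carbon of a methyl ketone with O4 as its oxygen, and C9 bears the formyloxy group through O3 beside the para-nitrophenyl group. Barriers from the reactant at its lowest located minimum, in electronic energy, in the gas phase, on geometries optimised at B3LYP-D3(BJ)/def2-SVP. Between B3LYP/def2-SVP and B3LYP-D3(BJ)/def2-SVP this step's barrier moves by +0.1 kcal/mol: from 10.5 kcal/mol to 10.6 kcal/mol. Among the 160 steps of its class computed alike the median move is -0.1 kcal/mol; between -1.7 kcal/mol and +0.3 kcal/mol lie eight of ten: this step lies inside that span. Between B3LYP/def2-SVP and B3LYP-D3(BJ)/def2-SVP the class's median move is small, -0.1 kcal/mol: on a next step of this class computed alike it is the allowance that counts: 1.6 kcal/mol around the barrier at B3LYP/def2-SVP with the median added, as in eight of ten or more of these steps. Held against this step: the sum, 10.4 kcal/mol, lies 0.2 kcal/mol from the barrier at B3LYP-D3(BJ)/def2-SVP, 10.6 kcal/mol: inside the allowance.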